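`CC(=O)O/[CH:3]=[CH:8]/[C:2](C)=[CH2:9].O=C[CH:7]=[CH2:4]`

Six reacting atoms make up the ring in which the bonds change at the saddle point: C3, C8, C2, C9, C4 and C7. The reaction as drawn is `CC(=O)O/[CH:3]=[CH:8]/[C:2](C)=[CH2:9].O=C[CH:7]=[CH2:4]>>CC(=O)O[C@H:3]1[CH:8]=[C:2](C)[CH2:9][CH2:4][C@H:7]1C=O`. The step drawn here, read from left to right, is a Diels-Alder reaction. Read from the structures, two bonds form, C9-C4 and C3-C7. C2-C8 rises to a double bond, and C9-C2, C8-C3 and C4-C7 each drop to a single bond. The acetoxy group stands on C3, the methyl group on C2 and the formyl group on C7. The saddle point in the calculation is endo, with the formyl group s-cis to the C4-C7 double bond.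

The saddle point and the minima on both sides were optimised at B3LYP-D3(BJ)/def2-SVP, and each other level discussed here is a single point on those structures. Two questions are open. How high is the barrier at each level, and what reaction energy comes with it? Here the level is B3LYP-D3(BJ)/def2-SVP in the gas phase, energies are told in electronic energy and a barrier is measured from the separated molecules, save where something else is named. For the level of the optimisation, the calculation arrives at a 5.8 kcal/mol barrier above the separated molecules, in electronic energy at B3LYP-D3(BJ)/def2-SVP in the gas phase. Beside it stands a -44.6 kcal/mol reaction energy between the separate, relaxed molecules of the two sides, in electronic energy at B3LYP-D3(BJ)/def2-SVP in the gas phase.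

Two levels that share a functional and differ in basis set come next. The first single point yields a 9.3 kcal/mol barrier above the separated molecules, in electronic energy at M06-2X/6-31G(d)//B3LYP-D3(BJ)/def2-SVP in the gas phase, and with it comes a -50.5 kcal/mol reaction energy between the separate, relaxed molecules of the two sides, in electronic energy at M06-2X/6-31G(d)//B3LYP-D3(BJ)/def2-SVP in the gas phase. Going from B3LYP-D3(BJ)/def2-SVP to M06-2X/6-31G(d)//B3LYP-D3(BJ)/def2-SVP, in electronic energy in the gas phase, raises the barrier, counted from the separated molecules, by 3.5 kcal/mol. Its partner gives an 11.4 kcal/mol barrier above the separated molecules, in electronic energy at M06-2X/6-311+G(d,p)//B3LYP-D3(BJ)/def2-SVP in the gas phase, along with a -46.2 kcal/mol reaction energy between the separate, relaxed molecules of the two sides, in electronic energy at M06-2X/6-311+G(d,p)//B3LYP-D3(BJ)/def2-SVP in the gas phase. Going from B3LYP-D3(BJ)/def2-SVP to M06-2X/6-311+G(d,p)//B3LYP-D3(BJ)/def2-SVP, in electronic energy in the gas phase, raises the barrier, counted from the separated molecules, by 5.6 kcal/mol.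

Then comes a level that keeps the basis set of the optimisation and takes another functional. Here the computed values are a 9.9 kcal/mol barrier above the separated molecules, in electronic energy at ωB97X-D/def2-SVP//B3LYP-D3(BJ)/def2-SVP in the gas phase and a -52.3 kcal/mol reaction energy between the separate, relaxed molecules of the two sides, in electronic energy at ωB97X-D/def2-SVP//B3LYP-D3(BJ)/def2-SVP in the gas phase. Going from B3LYP-D3(BJ)/def2-SVP to ωB97X-D/def2-SVP//B3LYP-D3(BJ)/def2-SVP, in electronic energy in the gas phase, raises the barrier, counted from the separated molecules, by 4.1 kcal/mol.

Two levels that share one basis set remain. One of them assigns the step an 8.1 kcal/mol barrier above the separated molecules, in electronic energy at PBE0-D3(BJ)/def2-TZVP//B3LYP-D3(BJ)/def2-SVP in the gas phase, beside a -47.8 kcal/mol reaction energy between the separate, relaxed molecules of the two sides, in electronic energy at PBE0-D3(BJ)/def2-TZVP//B3LYP-D3(BJ)/def2-SVP in the gas phase. Going from B3LYP-D3(BJ)/def2-SVP to PBE0-D3(BJ)/def2-TZVP//B3LYP-D3(BJ)/def2-SVP, in electronic energy in the gas phase, raises the barrier, counted from the separated molecules, by 2.3 kcal/mol. The other assigns it a 13.9 kcal/mol barrier above the separated molecules, in electronic energy at ωB97M-V/def2-TZVP//B3LYP-D3(BJ)/def2-SVP in the gas phase, beside a -46.4 kcal/mol reaction energy between the separate, relaxed molecules of the two sides, in electronic energy at ωB97M-V/def2-TZVP//B3LYP-D3(BJ)/def2-SVP in the gas phase. Going from B3LYP-D3(BJ)/def2-SVP to ωB97M-V/def2-TZVP//B3LYP-D3(BJ)/def2-SVP, in electronic energy in the gas phase, raises the barrier, counted from the separated molecules, by 8.1 kcal/mol.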